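`[NH:9]=[NH:5].c1coc([CH:7]=[O:1])n1`

The aldehyde carbon C7 carries the oxazole ring, one hydrogen and the doubly bonded oxygen O1, while the two nitrogens of the partner each carry one hydrogen, H9 on N9 and H5 on N5. The reaction as drawn is `[NH:9]=[NH:5].c1coc([CH:7]=[O:1])n1>>c1coc([CH2:7][OH:1])n1.[N:9]#[N:5]`. As drawn, from left to right, this step is a transfer of two hydrogens from cis-diimide to a carbonyl group. H9 goes from N9 to C7 and H5 goes from N5 to O1, so H9-C7 and H5-O1 form while H9-N9 and N5-H5 break. In the drawing, C7-O1 drops to a single bond and N9-N5 rises to a triple bond.

From these structures the forecaster pictured both hydrogens moving in a single cyclic event. It expected no plateau along the way and a single transition state. The forecaster reasoned that N5-H5 should start to stretch before H5-O1 shows any meaningful bonding. The forecaster argued that the formation of dinitrogen should release much energy and pull the transition state toward the reactant side. It also reasoned that H9-N9 and N5-H5 would both have to be substantially broken there, and it concluded that the transition state would be central. The forecaster judged that the oxazole ring on C7 should lower the barrier a little for a double transfer of this kind.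

The level is B3LYP-D3(BJ)/def2-SVP in the gas phase and the energies are given in electronic energy, unless something else is named; a barrier is counted from the complex of the two partners. By bond order is meant the Wiberg bond order in the IAO basis.

Where does the transition state lie? The transition state lies at 25% of the stretch of the path in which the bonds change. The blind forecast that the transition state would be central does not hold: judged by how far the bond changes have come at the transition state, 20% on average (under 40% early, over 60% late), the transition state is early; the per cent of the stretch says where it lies on the way, which is another measure.

How high is the climb to it? The calculation gives a barrier of 4.8 kcal/mol in electronic energy above the complex of the two partners at ωB97M-V/def2-TZVP//B3LYP-D3(BJ)/def2-SVP in the gas phase. Beside it stands a barrier of 1.2 kcal/mol in electronic energy above the complex of the two partners at B3LYP-D3(BJ)/def2-SVP in the gas phase. The blind forecast of 22.0 kcal/mol for the barrier in electronic energy above the complex of the two partners at B3LYP-D3(BJ)/def2-SVP in the gas phase lies 20.8 kcal/mol over the calculated value.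

The bonds to H9 and H5 come next: 52% into the stretch of the path in which the bonds change, the electronic energy at B3LYP-D3(BJ)/def2-SVP in the gas phase stands at 25.0 kcal/mol below the complex of the two partners; H9-C7 is 1.21 Å long (bond order 0.71), H5-O1 is 0.99 Å long (0.70), H9-N9 is 1.52 Å long (0.19), N5-H5 is 1.51 Å long (0.18).

Do N5-H5 and H9-C7 change together or one after the other? Along the path N5-H5 and H9-C7 change together. For the hydrogen H5, N5-H5 is half changed at 37% of the stretch of the path in which the bonds change, and H5-O1 is half changed at 37% of that stretch. The blind forecast that N5-H5 would change before H5-O1 along the path stays open: the calculation does not settle it. As for the shape of the path, the forecast that the path would run in one stage holds: the path has a single stage.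

The same four bonds to H9 and H5 appear once more at a further point: 94% into the stretch of the path in which the bonds change, the electronic energy at B3LYP-D3(BJ)/def2-SVP in the gas phase stands at 46.9 kcal/mol below the complex of the two partners; H9-C7 is 1.10 Å long (bond order 0.88), H5-O1 is 0.97 Å long (0.80), H9-N9 is 1.90 Å long (0.04), N5-H5 is 1.77 Å long (0.08). At 94% of that stretch the path is not yet at its end: the energy there lies 12.3 kcal/mol above the minimum at the product end of the path. The step has a -59.2 kcal/mol reaction energy in electronic energy between the minima at the two ends of the path at B3LYP-D3(BJ)/def2-SVP in the gas phase. B3LYP-D3(BJ)/def2-SVP puts this step's reaction energy too high: on the same geometries ωB97M-V/def2-TZVP gives -70.6 kcal/mol.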